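An acetyl group sits on an enol oxygen in the left-hand structure of `C[C:9](=O)[O:4]/[C:3](C)=[CH:2]\[C:1](c1cccc(Cl)c1)=[O:6]>>C[C:9](=O)[O:6]/[C:1](c1cccc(Cl)c1)=[CH:2]\[C:3](C)=[O:4]`. That oxygen is O4, and the acetyl carbon bound to it is C9. O4 sits on C3, which also carries a methyl group and is double-bonded to C2. C2 is joined to C1, a ketone carbon that carries O6 and a chlorophenyl ring. In the right-hand structure the acetyl group sits on O6, and C3 has become a methyl ketone carbon. O6-C9 forms and O4-C9 breaks. C3-O4 rises to a double bond and C1-C2 rises to a double bond, while O6-C1 drops to a single bond and C2-C3 drops to a single bond.

As drawn, from left to right, this step is a 1,5-shift of an acyl group between the two oxygens of an enol ester of a 1,3-dicarbonyl compound.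

From these structures the forecaster reasoned that O6 would approach C9 and that C9 would grow roughly tetrahedral before O4 departed. It expected O6-C9 to change before O4-C9. The forecaster concluded that the cyclic arrangement would hold no real tetrahedral intermediate at C9, and that the path should run in a single stage. The forecaster judged that the two ends of the step would lie close in energy, and that the transition state should therefore stand near the middle of the path. The forecaster argued that the ketone oxygen O6 would be a weak nucleophile toward C9, and that the bridge would lose conjugation on the way up. Those costs should weigh on the barrier.

Now the path, from the reactant end toward the product end. Unless something else is named, an energy here is an electronic energy at B3LYP-D3(BJ)/def2-SVP in the gas phase, and a barrier is counted from the minimum at the reactant end of the path. Charges are IAO charges and bond orders are Wiberg bond orders in the IAO basis. The atoms to watch are C9, O4 and O6. For C9 and its two oxygens, 23% into the stretch of the path in which the bonds change, the electronic energy at B3LYP-D3(BJ)/def2-SVP in the gas phase stands at 4.8 kcal/mol above the minimum at the reactant end of the path; O6-C9 is 2.17 Å long (bond order 0.11), O4-C9 is 1.44 Å long (0.86).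

Where on the path does the transition state lie? The transition state comes at 54% of the stretch of the path in which the bonds change. On its position, the blind forecast that the transition state would be central holds: judged by how far the bond changes have come, the transition state is central.

How high is the saddle? The calculation gives a 12.0 kcal/mol barrier in electronic energy above the minimum at the reactant end of the path at B3LYP-D3(BJ)/def2-SVP in the gas phase. Beside that figure stands a 13.7 kcal/mol barrier in electronic energy above the minimum at the reactant end of the path at ωB97M-V/def2-TZVP//B3LYP-D3(BJ)/def2-SVP in the gas phase. As to the height of the climb, the blind forecast of 31.0 kcal/mol for the barrier in electronic energy above the minimum at the reactant end of the path at B3LYP-D3(BJ)/def2-SVP in the gas phase lies 19.0 kcal/mol over the calculated value.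

Do O6-C9 and O4-C9 change in sequence? O6-C9 is half changed at 54% of the stretch of the path in which the bonds change, and O4-C9 is half changed at 52% of that stretch. The blind forecast that O6-C9 would change before O4-C9 along the path does not hold: along the path O4-C9 and O6-C9 change together. For the shape of the path, the forecast that the path would run in one stage holds: the path has a single stage.

On the far side of the saddle, at C9 and its two oxygens, 97% into the stretch of the path in which the bonds change, the electronic energy at B3LYP-D3(BJ)/def2-SVP in the gas phase stands at 2.8 kcal/mol above the minimum at the reactant end of the path; O6-C9 is 1.42 Å long (bond order 0.89), O4-C9 is 2.35 Å long (0.06).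

The point at 97% of that stretch is not the path's end: its energy stands 2.4 kcal/mol above the minimum at the product end of the path. The calculation finds a reaction energy of 0.4 kcal/mol in electronic energy between the minima at the two ends of the path at B3LYP-D3(BJ)/def2-SVP in the gas phase.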